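A: Start with what is drawn: `CO[C:2](=[O:7])[N-:8][N+:1]#[C:6]CC(C)C>>CO[c:2]1[o:7][c:6](CC(C)C)[n:1][n:8]1`. C2 carries the methoxy group and the carbonyl oxygen O7, and it is bonded to the negatively charged N8. N8 is bonded to N1, which bears the positive charge, and N1 is triply bonded to C6. The isobutyl group sits on C6.

B: So C2 holds two oxygens, and only O7 is labelled as reacting. Read along the chain and you pass O7, C2, N8, N1 and C6, five atoms in all. What has to change to reach the right-hand side?

A: One new bond, C6-O7, closes the ring. In the drawing, C2-O7 drops to a single bond and N8-C2 rises to a double bond. C6-N1 is drawn triple on the left and stands inside the ring on the right, and N1 and N8 stay bonded to each other. The product is a five-membered ring.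

A: The step drawn here, read from left to right, is a ring closure of an N-acyl nitrile imine to a 1,3,4-oxadiazole. The ring closes through the carbonyl oxygen of the alkoxycarbonyl group on nitrogen, not through that group's alkoxy oxygen.

B: Then the questions are these. How high is the climb to the saddle point? From which starting point is it counted? How far does the number move with the level of theory, and how far with the medium?

A: Unless something else is named, barriers are counted from the reactant at its lowest located minimum and given in electronic energy, in the gas phase, at ωB97M-V/def2-TZVP//B3LYP-D3(BJ)/def2-SVP. In the calculation, the ring closure has a barrier that comes to 10.1 kcal/mol above the reactant at its lowest located minimum, in electronic energy at ωB97M-V/def2-TZVP//B3LYP-D3(BJ)/def2-SVP in the gas phase.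

B: Is there a second starting point?

A: Yes, and the ring closure then has a barrier that comes to 7.9 kcal/mol above the minimum at the reactant end of the path, in electronic energy at ωB97M-V/def2-TZVP//B3LYP-D3(BJ)/def2-SVP in the gas phase.

B: Keep the structures and change the level. What comes out?

A: Level after level on the same structures (the saddle point and the minima on both sides, from B3LYP-D3(BJ)/def2-SVP), the barrier in electronic energy above the reactant at its lowest located minimum in the gas phase reads 12.3 kcal/mol at B3LYP-D3(BJ)/def2-SVP, 10.6 kcal/mol at B3LYP-D3(BJ)/6-31G(d), 11.9 kcal/mol at ωB97X-D/def2-TZVP and 10.1 kcal/mol at ωB97M-V/def2-TZVP.

B: And set against the level of the geometry itself?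

A: Two shifts can be stated. With B3LYP-D3(BJ)/def2-SVP as the reference, B3LYP-D3(BJ)/6-31G(d)//B3LYP-D3(BJ)/def2-SVP gives a barrier, counted from the reactant at its lowest located minimum, that is 1.7 kcal/mol lower, in electronic energy in the gas phase. Next, with B3LYP-D3(BJ)/def2-SVP as the reference, ωB97X-D/def2-TZVP//B3LYP-D3(BJ)/def2-SVP moves the barrier, counted from the reactant at its lowest located minimum, by no more than 0.4 kcal/mol, in electronic energy in the gas phase: the two values count as about the same.

B: Last, the medium. What do the solvent models do to the barrier?

A: The barrier, counted from the reactant at its lowest located minimum, moves by 1.0 kcal/mol on the way from the gas phase into a conductor-like polarizable continuum model of acetonitrile, at B3LYP-D3(BJ)/def2-SVP, in electronic energy: the two values count as about the same. With the second model of that solvent, the barrier, counted from the reactant at its lowest located minimum, moves by 0.8 kcal/mol on the way from the gas phase into the SMD (solvation model based on density) continuum model of acetonitrile, at B3LYP-D3(BJ)/def2-SVP, in electronic energy: the two values count as about the same. Then the other solvent: the barrier, counted from the reactant at its lowest located minimum, moves by 0.5 kcal/mol on the way from the gas phase into a conductor-like polarizable continuum model of toluene, at B3LYP-D3(BJ)/def2-SVP, in electronic energy: the two values count as about the same. And with its second model, the barrier, counted from the reactant at its lowest located minimum, moves by 0.6 kcal/mol on the way from the gas phase into the SMD (solvation model based on density) continuum model of toluene, at B3LYP-D3(BJ)/def2-SVP, in electronic energy: the two values count as about the same.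

B: Where does the step lead?

A: The step has a reaction energy that comes to -21.2 kcal/mol between the minima at the two ends of the path, in electronic energy at B3LYP-D3(BJ)/def2-SVP in the gas phase. The ring closure has a reaction energy that comes to -29.9 kcal/mol between the minima at the two ends of the path, in electronic energy at ωB97M-V/def2-TZVP//B3LYP-D3(BJ)/def2-SVP in the gas phase.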